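The forecaster saw the drawn structures, the list of bonds that change, the level of theory and the medium, and no number from the calculation. The reactant is `C[CH2:6][CH:9]([OH:2])COC(N)(N)O`, a chain that carries a hydroxyl group on the carbon C9. On one side of C9 stands an ethyl group, attached through C6. On the other side a methylene group leads through an oxygen atom to a carbon that bears two amino groups and a hydroxyl group. The products are `NC(N)(O)OCC=O` and `CC`. Written with labels on the reacting atoms, the step is `C[CH2:6][CH:9](COC(N)(N)O)[OH:2]>>NC(N)(O)OC[CH:9]=[O:2].C[CH3:6]`. Reading the two sides against each other gives the bookkeeping. O2-H2 breaks, C9-C6 breaks, and C6-H2 forms, while C9-O2 rises to a double bond. The hydroxyl hydrogen H2 therefore ends up on the carbon that leaves, and ethane departs from an aldehyde. The four reacting atoms O2, H2, C6 and C9 close a ring of four atoms at the transition state.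

From these structures the forecaster reasoned toward a barrier. It reasoned that a hydrogen passing across a four-membered arrangement would be an unfavourable transfer. The forecaster argued that the cost should come from stretching a carbon-carbon bond and an oxygen-hydrogen bond in one event, and it thought that the new bond to hydrogen and the nascent carbonyl group would pay back only part of it. The barrier was therefore expected to rank among the most expensive of closed-shell fragmentations. The forecaster judged that the substituents would change the picture only slightly. In the forecaster's view the primary carbon C6 would offer no special help to developing partial charges, and the forecaster assumed that the tail beyond the methylene group would be too remote to count. For the geometry, the forecaster pictured a carbon-carbon bond stretched a long way toward rupture. The new bond from C6 to H2 was expected to be still rather long. Weighing a stretched heavy-atom bond against a new bond that should be only partly made, the forecaster concluded that the saddle point would be central.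

The optimised saddle point is characterised by a single imaginary frequency of 1960i cm-1. Attention goes next to the bond that is made. Its end point is C6-H2 at 1.10 Å at the product end of the path, and the saddle point has C6-H2 at 1.36 Å at the transition state. On this distance, the forecast of 1.40 Å for C6-H2 is 0.04 Å longer than the calculated value and counts as a hit. The hydrogen comes from oxygen, where the starting structure has O2-H2 at 0.97 Å at the reactant end of the path, and the saddle point shows O2-H2 at 1.36 Å at the transition state. The heavy-atom bond is the remaining distance to ask about. The calculation starts from C9-C6 at 1.53 Å at the reactant end of the path and arrives at C9-C6 at 1.96 Å at the transition state. The forecast of 2.15 Å for C9-C6 is 0.19 Å longer than the calculated value.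

Distances say where the atoms are; how far the bonding itself has changed is a separate question. For what follows, the charges are IAO charges and the bond orders are of Wiberg's kind, in the IAO basis, at B3LYP-D3(BJ)/def2-SVP. In these terms, C6-H2 has made 30% of its change in bond order at the transition state, and O2-H2 has made 74% of its change in bond order. For the carbon-carbon bond, C9-C6 has made 53% of its change in bond order. Averaged over them, the three forming and breaking bonds have made 52% of their change in bond order on average. Concerning the position of the saddle point on the path, the blind forecast that the transition state would be central holds: the saddle point is central.

What is left is the height of the climb. As a convention, barriers are counted from the minimum at the reactant end of the path; unless something else is named they are given in electronic energy, in the gas phase, at ωB97M-V/def2-TZVP//B3LYP-D3(BJ)/def2-SVP. The step has an 11.4 kcal/mol reaction energy in electronic energy between the minima at the two ends of the path at ωB97M-V/def2-TZVP//B3LYP-D3(BJ)/def2-SVP in the gas phase. The saddle point itself lies on a barrier in electronic energy above the minimum at the reactant end of the path at ωB97M-V/def2-TZVP//B3LYP-D3(BJ)/def2-SVP in the gas phase that comes to 87.2 kcal/mol. Against that figure, the blind forecast of 85.0 kcal/mol for the barrier in electronic energy above the minimum at the reactant end of the path at ωB97M-V/def2-TZVP//B3LYP-D3(BJ)/def2-SVP in the gas phase lies 2.2 kcal/mol under the calculated value.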